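`C[C@H:9](C=O)[CH2:8][N+:3](C)(C)[O-:7]`

A: Start with what sits on the reacting atoms. In every member C9 carries a methyl group, the hydrogen H9, the varied group and the methylene carbon C8. C8 is joined to N3, and N3 carries two methyl groups, a positive charge and the negatively charged oxygen O7.

B: And the bonds that change?

A: Take the formyl member: `C[C@H:9](C=O)[CH2:8][N+:3](C)(C)[O-:7]>>C[C:9](C=O)=[CH2:8].C[N:3](C)[OH:7]`. H9-O7 forms, H9-C9 breaks, C8-N3 breaks, and C9-C8 rises to a double bond. Its two products are `C=C(C)C=O` and `CN(C)O`.

B: What differs from member to member?

A: Only the group on C9, the carbon that gives up H9. Three members carry a carbonyl carbon there: the formyl member `C[C@H](C=O)C[N+](C)(C)[O-]`, the acetyl member `CC(=O)[C@@H](C)C[N+](C)(C)[O-]` and the dimethylcarbamoyl member `C[C@@H](C[N+](C)(C)[O-])C(=O)N(C)C`. That carbonyl carbon bears a hydrogen, a methyl group and a nitrogen with two methyl groups, in that order. The trifluoromethyl member `C[C@H](C[N+](C)(C)[O-])C(F)(F)F` carries a carbon with three fluorine atoms.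

B: What would one predict from those structures alone?

A: The forecaster reasoned that the group on C9 would act in two ways: by easing a partly carbanionic C9 and by conjugating with the forming alkene. The forecaster expected that the formyl group would do both best, with no donating substituent to dampen its carbonyl.

B: And the acetyl group?

A: The forecaster argued that its extra methyl would push electron density back into the carbonyl and should put acetyl slightly above formyl.

B: The dimethylcarbamoyl group?

A: The forecaster reasoned that its nitrogen lone pair would feed the carbonyl. That group should then accept charge from C9 less well and conjugate less strongly, and it should lie above the other two carbonyl members.

B: And the trifluoromethyl group?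

A: The forecaster thought that the group would acidify H9 by induction but would offer no pi system to the forming double bond. The forecaster expected that this member would have the highest barrier of the four.

B: Then to the energies.

A: What follows is electronic energy at ωB97M-V/def2-TZVP on geometries from B3LYP-D3(BJ)/def2-SVP in the gas phase wherever nothing else is named, with each barrier counted from the reactant at its lowest located minimum.

B: How high are the four barriers?

A: The blind forecast that the barriers would rise in the order the formyl member, the acetyl member, the dimethylcarbamoyl member and the trifluoromethyl member holds as far as the calculation tells them apart: in rising order of the barrier in electronic energy above the reactant at its lowest located minimum at ωB97M-V/def2-TZVP//B3LYP-D3(BJ)/def2-SVP in the gas phase: the formyl member, 12.4 kcal/mol; the acetyl member, 14.3 kcal/mol; the dimethylcarbamoyl member, 23.1 kcal/mol, and the trifluoromethyl member, 23.5 kcal/mol, about the same.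

B: How wide is the spread?

A: The series spans a range of 11.1 kcal/mol between the lowest and the highest value of the barrier in electronic energy above the reactant at its lowest located minimum at ωB97M-V/def2-TZVP//B3LYP-D3(BJ)/def2-SVP in the gas phase in the series.

B: And with the energies from the geometry optimisations themselves?

A: There the series spans a range of 9.0 kcal/mol between the lowest and the highest value of the barrier in electronic energy above the reactant at its lowest located minimum at B3LYP-D3(BJ)/def2-SVP in the gas phase in the series.

B: Next, the two sides of the reaction. What separates products from reactant in each member?

A: In rising order of the reaction energy in electronic energy between the separate, relaxed molecules of the two sides at ωB97M-V/def2-TZVP//B3LYP-D3(BJ)/def2-SVP in the gas phase: the formyl member, 3.2 kcal/mol; the acetyl member, 5.1 kcal/mol; the trifluoromethyl member, 7.6 kcal/mol; the dimethylcarbamoyl member, 9.4 kcal/mol.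

B: Does the reaction energy go along with the barrier here?

A: Among the four members, in every pair that differs in both, the lower barrier in electronic energy above the reactant at its lowest located minimum at ωB97M-V/def2-TZVP//B3LYP-D3(BJ)/def2-SVP in the gas phase goes with the lower reaction energy between the separate, relaxed molecules of the two sides.

B: Now the transition states. What do bond order and charge mean in what comes next?

A: Bond orders are Wiberg bond orders in the IAO basis and charges are IAO charges, at B3LYP-D3(BJ)/def2-SVP.

B: Where on the path does each one sit?

A: The transition state of the formyl member is early, and the transition state of the acetyl member is central. The transition state of the dimethylcarbamoyl member is central, and the transition state of the trifluoromethyl member is central.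

B: How far have the three forming and breaking bonds come?

A: In rising order of the mean share of their change in bond order that the forming and breaking bonds have made at the transition state: the formyl member, 40%, and the acetyl member, 42%, about the same; the dimethylcarbamoyl member, 49%, and the trifluoromethyl member, 51%, about the same.

B: Does that share go along with the barrier?

A: Among the four members, in every pair that differs in both, the lower barrier in electronic energy above the reactant at its lowest located minimum at ωB97M-V/def2-TZVP//B3LYP-D3(BJ)/def2-SVP in the gas phase goes with the smaller mean share of their change in bond order that the three forming and breaking bonds have made at the transition state; in one further pair the barrier differs though that share does not.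

B: Now N3, the atom that parts from C8.

A: In rising order of the charge on N3 at the transition state: the trifluoromethyl member, 0.15 e; the dimethylcarbamoyl member, 0.19 e; the acetyl member, 0.22 e, and the formyl member, 0.23 e, about the same.

B: Does that charge go along with the barrier?

A: Among the four members, in every pair that differs in both, the lower barrier in electronic energy above the reactant at its lowest located minimum at ωB97M-V/def2-TZVP//B3LYP-D3(BJ)/def2-SVP in the gas phase goes with the more positive charge on N3 at the transition state; in one further pair the barrier differs though that charge does not.

B: Take the bonds one at a time in the formyl member.

A: At the transition state of the formyl member, H9-C9 and H9-O7 are about equally far along, and at the transition state of the formyl member, C8-N3 is less advanced than H9-O7.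

B: And in the trifluoromethyl member?

A: At the transition state of the trifluoromethyl member, H9-C9 and H9-O7 are about equally far along.

B: How evenly do the bonds change across all four?

A: In rising order of the synchronicity at the transition state: the formyl member, 0.68, and the acetyl member, 0.70, about the same; the dimethylcarbamoyl member, 0.77; the trifluoromethyl member, 0.93.

B: And the bond H9-C9 itself, in the four optimised structures?

A: In rising order of the length of H9-C9 at the transition state: the trifluoromethyl member, 1.40 Å, and the formyl member, 1.41 Å, and the acetyl member, 1.43 Å, about the same; the dimethylcarbamoyl member, 1.50 Å.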